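The reaction as drawn is `CC(C)O[C:9](=[O:3])[CH:1]=[C:7]=[O:2].Cl[C:6]#[CH:10]>>CC(C)O[c:9]1[o:3][c:6](Cl)[cH:10][c:7](=[O:2])[cH:1]1`. In `CC(C)O[C:9](=[O:3])[CH:1]=[C:7]=[O:2]`, O3 is the carbonyl oxygen of the ester group on C1, and C7 is the central carbon of the ketene. Chlorine sits on C6 of the alkyne `[CH:10]#[C:6]Cl`, the carbon at which the new O3-C6 bond closes; its neighbour C10 carries a hydrogen and forms the new C7-C10 bond. The product `CC(C)O[c:9]1[cH:1][c:7](=[O:2])[cH:10][c:6](Cl)[o:3]1` is a six-membered ring with the isopropoxy group and chlorine on the two carbons flanking the ring oxygen. The second member has a methyl group in place of chlorine on C6: its alkyne is `C#CC` and its product is `Cc1cc(=O)cc(OC(C)C)o1`. The varied group thus stands directly on an atom that forms a new bond.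

The forecaster reasoned that attack of C10 on the electrophilic ketene carbon C7 would come first and leave positive character on C6. A methyl group on C6 was expected to donate electron density and ease that charge. A chloro group should pull electron density away and leave the alkyne a poorer nucleophile. The forecaster also expected repulsion between the chlorine lone pairs and the incoming O3. The forecaster concluded that the methyl member should have the lower barrier and that the gap should be clear.

Energies are given in electronic energy at ωB97M-V/def2-TZVP//B3LYP-D3(BJ)/def2-SVP in the gas phase, unless something else is named, and a barrier is counted from the separated molecules. The blind forecast that the methyl member would have the lower barrier holds: the barrier in electronic energy above the separated molecules at ωB97M-V/def2-TZVP//B3LYP-D3(BJ)/def2-SVP in the gas phase for the methyl member, 22.6 kcal/mol, is lower than that for the chloro member, 25.2 kcal/mol. On the size of the gap, the blind forecast of 2.5 kcal/mol for the gap by which the methyl member would lie below the other, both barriers taken in electronic energy above the separated molecules at ωB97M-V/def2-TZVP//B3LYP-D3(BJ)/def2-SVP in the gas phase, came out 0.1 kcal/mol too small, which counts as a hit. Going from one member to the other, the barrier in electronic energy above the separated molecules at ωB97M-V/def2-TZVP//B3LYP-D3(BJ)/def2-SVP in the gas phase of the chloro member lies 2.6 kcal/mol above that of the methyl member.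

The bond to ask about next is O3-C6, at the carbon that carries the varied group. O3-C6 at the transition state of the methyl member, 2.35 Å, is longer than that bond at the transition state of the chloro member, 2.26 Å. The bond orders are of Wiberg's kind, in the IAO basis, at B3LYP-D3(BJ)/def2-SVP. In those terms, the share of its change in bond order that O3-C6 has made at the transition state of the methyl member, 11%, and that at the transition state of the chloro member, 14%, are about the same. The other new bond is C7-C10, at the neighbouring alkyne carbon. C7-C10 at the transition state of the methyl member, 1.93 Å, is shorter than that bond at the transition state of the chloro member, 2.03 Å, and the share of its change in bond order that C7-C10 has made at the transition state of the methyl member, 41%, is larger than that at the transition state of the chloro member, 35%. Within each member, at the transition state of the methyl member, C7-C10 is further along than O3-C6, and at the transition state of the chloro member, O3-C6 is less advanced than C7-C10. On the position along the path, the transition state is early in both members.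

At the product end of the step, the reaction energy in electronic energy between the separate, relaxed molecules of the two sides at ωB97M-V/def2-TZVP//B3LYP-D3(BJ)/def2-SVP in the gas phase for the methyl member, -44.2 kcal/mol, is higher than that for the chloro member, -48.1 kcal/mol. For comparison, the barrier in electronic energy above the separated molecules at B3LYP-D3(BJ)/def2-SVP in the gas phase for the methyl member, 14.8 kcal/mol, is lower than that for the chloro member, 17.4 kcal/mol.

How does the C7-C10 distance at the transition state go with the barrier?

In this pair the lower barrier in electronic energy above the separated molecules at ωB97M-V/def2-TZVP//B3LYP-D3(BJ)/def2-SVP in the gas phase goes with the shorter C7-C10 distance at the transition state.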